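Take the bonds that have to go in `COC(=O)[C:1]1=[C:2](OC)[CH2:5][C:8](=O)[O:9][CH2:7]1>>COC(=O)[C:1]([C:2](OC)=[CH2:5])=[CH2:7].O=[C:8]=[O:9]`: C5-C8 and C7-O9 are the two that break. As drawn, from left to right, this step is a retro-hetero-Diels-Alder loss of carbon dioxide from a 3,6-dihydro-2-pyranone to a diene.

Look at the starting material, `COC(=O)[C:1]1=[C:2](OC)[CH2:5][C:8](=O)[O:9][CH2:7]1`, as a ring drawn on the page. It is a six-membered ring of five carbons and one oxygen. Walk round it from the alkene: C1 is double-bonded to C2, C2 is joined to the methylene carbon C5, C5 to the carbonyl carbon C8, C8 to the ring oxygen O9, O9 to the methylene carbon C7, and C7 closes the ring at C1. So C8 and O9 make up an ester built into the ring, and C8 carries its carbonyl oxygen outside the ring.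

Now the groups at the reacting atoms. C1 carries a methyl ester group and C2 carries a methoxy group, so each alkene carbon of the ring bears a substituent. C5 and C7 each carry two hydrogens. C5 stands between the methoxy-bearing C2 and the carbonyl carbon C8. C7 stands between the ester-bearing C1 and the ring oxygen O9.

Cut C5-C8 and C7-O9 and the ring comes apart into two fragments. One is C8 with O9 and the carbonyl oxygen, and it leaves as carbon dioxide, `O=[C:8]=[O:9]`. In that fragment O9-C8 rises to a double bond. The other fragment is the chain of four carbons C7, C1, C2 and C5, which is the diene `[CH2:5]=[C:2](OC)[C:1](=[CH2:7])C(=O)OC`. In the chain C5-C2 rises to a double bond, C1-C7 rises to a double bond, and C2-C1 drops to a single bond. The methyl ester group stays on C1 and the methoxy group stays on C2, and neither group has a bond that changes. C5 and C7 are now the two methylene ends of the diene. No hydrogen moves from one atom to another anywhere in the step. Counted on the drawing, one carbon-carbon double bond goes in and two come out, and the ring is gone from the organic product.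

How far a bond has come means the share that it has made of its change in Wiberg bond order between the path's two ends; energies are electronic, at B3LYP-D3(BJ)/def2-SVP, in the gas phase, counted from the minimum at the reactant end of the path. 32.8 kcal/mol is the barrier, -1.1 kcal/mol the reaction energy. The saddle point has C5-C8 at 1.72 Å (bond order 0.67) and C7-O9 at 2.25 Å (bond order 0.25). At the saddle point the two breaking bonds have come 51% of their way on the mean; its class, 409 steps computed alike, has a median of 53%, with eight of ten from 50% to 56%: this step lies at the lower edge of that span, within a point of its end. Halved at the median of their reaction energies, -0.4 kcal/mol, these steps show a median of 53% at the saddle points of the half with the lower reaction energies and of 54% in the other half: within a point of each other: in this class the two halves do not part; this step is of the half with the lower reaction energies. Three classes, computed alike and ordered by their median reaction energies, each with that median and, behind it, the median of how far the bonds have come at its saddle points: 45 steps of the kind an addition of a singlet carbene to an alkyne (a cyclopropene forms): -66.8 kcal/mol, 26%; 94 steps of the kind a six-electron ring closure of a dienylketene to a cyclohexa-2,4-dienone: -28.2 kcal/mol, 28%; this step's own class, 409 steps: -0.4 kcal/mol, 53%. Of every 100 steps of this step's class 0 have the bond in C5-C8's place further along at the saddle point, 100 the one in C7-O9's place, and in 0 the two are level or no call can be made; in this step C7-O9 is the further along. Within 3 points of the median of this step's class: there lie eight of ten or more of its steps, and so much a next step of the class has to allow for.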